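The nitrone `C=CC[N+:2](=[CH2:5])[O-:8]` carries an allyl group on N2, and the same nitrogen holds a double bond to the unsubstituted methylene carbon C5 and a single bond to O8. As drawn, N2 bears a formal positive charge and O8 a formal negative one. The carbon-carbon double bond at the end of the allyl group is not among the bonds that change. The partner `C/[CH:9]=[CH:7]/[N+](=O)[O-]` is a nitroalkene: C7 carries the nitro group, C9 carries a methyl group, each of the two carbons keeps one hydrogen, and the methyl and nitro groups stand trans across the C7-C9 double bond as drawn. C5 and O8 are the two ends of a three-atom chain through N2, and C7 and C9 are the two ends of a two-atom unit, so joining end to end closes a ring of five. Two pairings of the ends are possible from the reactants alone. The product `C=CC[N:2]1[CH2:5][C@@H:7]([N+](=O)[O-])[C@H:9](C)[O:8]1` settles that: C5 is bonded to C7, the carbon with the nitro group, and O8 is bonded to C9, the carbon with the methyl group. Its ring runs N2, C5, C7, C9, O8 and back to N2, so it holds five atoms, with the allyl group still on N2 and the nitro and methyl groups on neighbouring ring carbons. N2 and O8 are neutral in the drawn product, and the only formal charges left stand on the nitro group. C7 and C9 are stereocentres as drawn. C5-C7 and O8-C9 are the new bonds, and both form in the same step. At the transition state of this step the reacting atoms form a ring of five atoms, and its shape is exo.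

No structure was relaxed in a solvent: each number there rests on single points at the gas-phase geometries and is set against the gas phase; energies are electronic, at B3LYP-D3(BJ)/def2-SVP, the barrier counted from the complex of the two partners; 0.5 kcal/mol or less counts as about the same. The calculation gives a barrier of 10.7 kcal/mol in the gas phase. For acetonitrile, the conductor-like model lowers the barrier by 1.1 kcal/mol; SMD lowers it by 1.5 kcal/mol. For toluene, the conductor-like model lowers the barrier by 0.5 kcal/mol; SMD lowers it by 0.5 kcal/mol: both count as about the same as in the gas phase. In the conductor-like model the barrier comes out 0.6 kcal/mol lower in acetonitrile than in toluene. The charges are IAO charges. The labelled atoms are N2, C5 and O8 of the nitrone and C7 and C9 of the nitroalkene; at them C5-C7 and O8-C9 form, while C5-N2 and C7-C9 each drop to a single bond. Signs aside, the labelled atoms bear 0.32 e less charge at the transition state than at the reactant end of the path. Of every 100 steps computed alike whose labelled atoms bear over 0.10 e less charge, signs aside, at the transition state, acetonitrile in the conductor-like model lowers the barrier in 31, leaves it about the same in 36 and raises it in 33: this step is one of the 31 with the lower barrier; in SMD acetonitrile lowers this step's barrier.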